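The forecaster in this case worked from the drawn structures, the bonds that change, the level, the medium and the question asked. It could see no energy, no length at the transition state, no bond order and no charge from the calculation.

The step as drawn is `C[S@:9]([CH2:5][C:2](c1cc(F)cc(F)c1)=[CH2:8])=[O:1]>>C[S:9][O:1][CH2:8][C:2](c1cc(F)cc(F)c1)=[CH2:5]`. As drawn, from left to right, this step is a [2,3]-sigmatropic rearrangement of an allylic sulfoxide or selenoxide (the Mislow-Evans type).

The drawing shows the following. In the reactant, S9 carries the methyl group, O1 and C5. C5 is a methylene joined to C2, and C2 bears the difluorophenyl ring and the double bond to the methylene end C8. The two fluorines stand meta to the point where the ring is attached to C2. In the product, S9 keeps its methyl group and O1, and O1 is joined to C8. The new bond C8-O1 forms and C5-S9 breaks. C2-C5 rises to a double bond, while C8-C2 and S9-O1 each drop to a single bond.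

The forecaster pictured one cyclic transition state built from S9, O1, C8, C2 and C5. The forecaster reasoned that no charge separation would be needed. It reasoned that the main cost of the barrier would be the partial loss of sulfur-oxygen double bond character. The forecaster thought that the aryl ring on C2 would lower the barrier a bit and that the two fluorines would add a small favourable effect. From these costs the forecaster inferred a value for the barrier. The forecaster pictured the breaking carbon-sulfur bond as stretched and the forming carbon-oxygen bond as still long. The forecaster expected the progress of the two bonds to be fairly symmetric. It concluded that the transition state would be central.

The energies come next, and energies are given in free energy (low modes after Grimme, 1 M) at ωB97M-V/def2-TZVP//B3LYP-D3(BJ)/def2-SVP in the gas phase and a barrier is counted from the reactant at its lowest located minimum, unless something else is named. For the climb from `C=C(C[S@@](C)=O)c1cc(F)cc(F)c1`, the calculation gives a barrier that comes to 23.9 kcal/mol in free energy (low modes after Grimme, 1 M) above the reactant at its lowest located minimum at ωB97M-V/def2-TZVP//B3LYP-D3(BJ)/def2-SVP in the gas phase. The blind forecast of 21.0 kcal/mol for the barrier in free energy (low modes after Grimme, 1 M) above the reactant at its lowest located minimum at ωB97M-V/def2-TZVP//B3LYP-D3(BJ)/def2-SVP in the gas phase came out 2.9 kcal/mol too low. The step as a whole, leading to `C=C(COSC)c1cc(F)cc(F)c1`, carries a reaction energy that comes to 0.9 kcal/mol in free energy (low modes after Grimme, 1 M) between the reactant and the product, each at its lowest located minimum at ωB97M-V/def2-TZVP//B3LYP-D3(BJ)/def2-SVP in the gas phase.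

The geometry of the two reacting bonds is the next question. For the breaking bond, the computed path has C5-S9 at 1.89 Å at the reactant end of the path and C5-S9 at 2.45 Å at the transition state. The forecast of 2.35 Å for C5-S9 came out 0.10 Å too short, which counts as a hit. On the oxygen side, the optimised structures have C8-O1 at 1.43 Å at the product end of the path and C8-O1 at 2.05 Å at the transition state. The forecast of 2.05 Å for C8-O1 came out exactly right, which counts as a hit.

Lengths alone leave the electronic side of the step open, and here by bond order is meant the Wiberg bond order in the IAO basis, by charge the IAO charge, at B3LYP-D3(BJ)/def2-SVP. Among the charges, the calculation places a charge of 1.03 e on S9 at the reactant end of the path and a charge of 0.68 e on S9 at the transition state. Beside these stand a charge of -0.86 e on O1 at the reactant end of the path and a charge of -0.69 e on O1 at the transition state.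

How far have the bonds come at the saddle point? The two reacting bonds show C8-O1 with a bond order of 0.37 and C5-S9 with a bond order of 0.38. The other three bonds of the ring show C2-C5 with a bond order of 1.41, C8-C2 with a bond order of 1.43 and S9-O1 with a bond order of 1.16. Along the path the bonds change in one stage. C8-O1 stands at 37% of its change in bond order at the transition state, and C5-S9 stands at 53% of its change in bond order. At the transition state, C8-O1 is less advanced than C5-S9. On average the two forming and breaking bonds stand at 45% of their change in bond order at the transition state, and the calculation adds a synchronicity of 0.82 at the transition state. The blind forecast that the transition state would be central holds: the transition state is central.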